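`C[S@:5](=[O:6])[CH2:1][CH2:3]c1cccc(F)c1>>C[S:5][OH:6].Fc1cccc([CH:3]=[CH2:1])c1`

`C[S@@:5](=[O:6])[CH2:1][CH2:3]C=O>>C[S:5][OH:6].O=C[CH:3]=[CH2:1]`

Read from left to right, both reactions drawn here are of one class: each is a sulfoxide syn elimination.

The single varied position between the two structures is C3: it bears a 3-fluorophenyl ring in the 3-fluorophenyl member and a formyl group in the formyl member. Each reactant is a methyl sulfoxide. S5 carries a methyl group, the doubly bonded O6 and the methylene carbon C1, and C1 is joined to C3, which bears H3 and the varied group. In the 3-fluorophenyl member, the fluorine stands on a ring carbon meta to the ring carbon bonded to C3. In the formyl member, the carbonyl carbon is bonded to C3 directly, and its oxygen lies one atom further out. Both reactions make the same changes. The H3-O6 bond forms, the H3-C3 bond breaks, the C1-S5 bond breaks, S5-O6 drops to a single bond, and C3-C1 rises to a double bond. The varied group thus stands directly on C3, an atom that loses its bond to H3. One product of each reaction is the sulfur compound in which S5 carries the methyl group and O6, with the former H3 on O6. The other is a terminal alkene with C1 as its methylene end and the varied group on C3.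

Both members' barriers are counted from the reactant at its lowest located minimum; the numbers compared are electronic energies at B3LYP-D3(BJ)/def2-SVP; which barrier is the lower is said only for gaps over 1.0 kcal/mol; one set of geometries, from the gas phase, serves both media. The barriers in the gas phase are 23.3 kcal/mol for the 3-fluorophenyl member and 13.7 kcal/mol for the formyl member, a gap of 9.6 kcal/mol with the formyl member as the lower. The 3-fluorophenyl member comes to a barrier of 24.3 kcal/mol in a conductor-like polarizable continuum model of toluene, the formyl member to one of 14.7 kcal/mol; the gap is 9.6 kcal/mol, and the lower barrier is the formyl member's. The change from the gas phase to the conductor-like model of toluene moves the 3-fluorophenyl member's barrier by +1.0 kcal/mol and the formyl member's by +1.0 kcal/mol: taken as the formyl member's barrier less the 3-fluorophenyl member's, the gap is -9.6 kcal/mol before the change and after, the same to the tenth. Taking the counted pairs of the class together, 74 pairs of 69 reactions, a gap moves by 0.3 kcal/mol in the median where a barrier moves by 1.0 kcal/mol (sizes alone), and by 0.8 kcal/mol or less in eight pairs of ten; where the gap is called in the gas phase, in 59 pairs, the order holds in the conductor-like model of toluene in 54, turns in none and is too close to call in 5; this pair is among those counted. With a further pair of the class in view, the gap in the conductor-like model of toluene is usually found within 0.8 kcal/mol of the gap in the gas phase; a barrier by itself moves by 1.0 kcal/mol in the median, at least twice as far as a gap (0.3 kcal/mol); what is counted is what the change of medium does to a pair's gap, not the error of the continuum model. The gap of this pair moves by 0.0 kcal/mol, which lies within the 0.8 kcal/mol that covers eight cases of ten; the pair's order holds: the formyl member has the lower barrier in the gas phase and in the conductor-like model of toluene.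

How often such an estimate holds was counted on some computed cases of the class; for further cases it may hold less often.

A basis as small as def2-SVP describes oxidised sulfur poorly. On the same geometries the more reliable ωB97M-V/def2-TZVP gives gas-phase barriers of 34.1 kcal/mol for the 3-fluorophenyl member and 22.2 kcal/mol for the formyl member.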